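The forecaster thought first of a four-membered ring that would split across two of its carbon-heteroatom bonds into two double-bonded fragments. The ring in question is `C[CH:1]1[NH:3][CH2:6][O:2]1`, and it goes over into `C[CH:1]=[O:2]` and `[CH2:6]=[NH:3]`. As drawn, C1-N3 breaks and C6-O2 breaks, while C1-O2 rises to a double bond and C6-N3 rises to a double bond.

What has to be known before a length can be guessed? The forecaster reasoned that an even, symmetric breaking of the two bonds would be electronically disfavoured, so that the two should be stretched to very different extents. It reasoned that letting go of C6-O2 would put negative charge on oxygen and positive charge on C6, where the lone pair of the neighbouring nitrogen could take it up. The other order would leave the negative charge on nitrogen, which the forecaster judged the poorer carrier. C6-O2 was therefore expected to be stretched beyond bonding distance at the saddle point, and C1-N3 was expected to be lengthened as well, though by less. For the barrier the forecaster argued that a strong carbon-oxygen single bond would have to be broken with only partial repayment from the growing carbon-nitrogen double bond and from the opening of the small ring. With one bond expected to be largely gone and the other mostly intact, the forecaster concluded that the transition state should lie midway along the path.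

Where do the two bonds start from? The optimised ring has C1-N3 at 1.48 Å at the reactant end of the path and C6-O2 at 1.43 Å. How long is the carbon-oxygen bond at the saddle point? The calculation finds C6-O2 at 2.07 Å at the transition state. On this distance, the forecast of 2.10 Å for C6-O2 came out 0.03 Å too long, which counts as a hit. And the carbon-nitrogen bond? The same structure shows C1-N3 at 1.50 Å. The forecast of 1.80 Å for C1-N3 came out 0.30 Å too long.

Lengths alone do not say how much bonding remains, and for that a convention is needed: charges are IAO charges and bond orders are Wiberg bond orders in the IAO basis, at B3LYP-D3(BJ)/def2-SVP. By this measure C6-O2 has covered 53% of the way to its product bond order at the transition state, and C1-N3 has covered 10% of the way to its product bond order. Which of the two does the motion over the saddle point carry? The mode has a single imaginary frequency of 731i cm-1, and of the stretching of the two breaking bonds in the imaginary mode, C6-O2 makes up 93%. What does this come to for the pair? In the computed bond orders, the two breaking bonds have made 32% of their change in bond order on average at the transition state. As to the place of the saddle point on the path: the blind forecast that the transition state would be central does not hold: the transition state is early.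

What remains is the height, and an energy needs its frame: barriers are counted from the minimum at the reactant end of the path; unless something else is named they are given in electronic energy, in the gas phase, at ωB97M-V/def2-TZVP//B3LYP-D3(BJ)/def2-SVP. The two ends of the path are linked by a -1.7 kcal/mol reaction energy in electronic energy between the minima at the two ends of the path at ωB97M-V/def2-TZVP//B3LYP-D3(BJ)/def2-SVP in the gas phase. The climb from the ring to the saddle point comes out as a barrier of 45.8 kcal/mol in electronic energy above the minimum at the reactant end of the path at ωB97M-V/def2-TZVP//B3LYP-D3(BJ)/def2-SVP in the gas phase. Against that figure, the blind forecast of 38.0 kcal/mol for the barrier in electronic energy above the minimum at the reactant end of the path at ωB97M-V/def2-TZVP//B3LYP-D3(BJ)/def2-SVP in the gas phase came out 7.8 kcal/mol too low.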